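`C[N:3]=[N+:6]=[N-:8].Clc1ccc([C:9]#[CH:5])cc1`

I start with what sits on the reacting atoms. N3 carries a methyl group and is bonded to N6, the middle nitrogen. N8 is the terminal nitrogen. On the other partner, C5 carries one hydrogen and C9 carries the chlorophenyl group. C5 and C9 are joined by the triple bond. Here is the step as drawn: `C[N:3]=[N+:6]=[N-:8].Clc1ccc([C:9]#[CH:5])cc1>>C[n:3]1[n:6][n:8][c:9](-c2ccc(Cl)cc2)[cH:5]1`.

As drawn, from left to right, this step is a 1,3-dipolar cycloaddition of an azide to an alkyne.

I read off the new connections. N3-C5 forms. N8-C9 forms. The five atoms N3, N6, N8, C9 and C5 make up the new ring. The methyl group stays on N3, and the chlorophenyl group stays on C9.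

Now the climb to the saddle point. The forecaster reasoned that the barrier would come mainly from bending the linear azide and the linear alkyne into the forming ring. It expected the chlorophenyl group to help slightly and the methyl group to act as a weak donor. It judged that neither effect would be large. The forecaster concluded that the barrier should sit a bit under that of a simple unactivated alkyne.

Then the end of the path. The forecaster expected a strong release of energy, since one pi bond of the alkyne and the cumulated system of the azide would give way to two new bonds and an aromatic five-membered ring. It thought the aryl conjugation would add a little more.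

I need an energy now. What follows is electronic energy at ωB97M-V/def2-TZVP on geometries from B3LYP-D3(BJ)/def2-SVP in the gas phase, with each barrier counted from the separated molecules, wherever nothing else is named. For the saddle point, the calculation gives a 20.2 kcal/mol barrier at ωB97M-V/def2-TZVP//B3LYP-D3(BJ)/def2-SVP in the gas phase, in electronic energy, above the separated molecules.

The blind forecast of 24.0 kcal/mol for the barrier in electronic energy above the separated molecules at ωB97M-V/def2-TZVP//B3LYP-D3(BJ)/def2-SVP in the gas phase turned out 3.8 kcal/mol too high.

Next I keep the structures and change the method. On the geometries optimised at B3LYP-D3(BJ)/def2-SVP, the saddle point's and those of the minima on both sides, the barrier in electronic energy above the separated molecules in the gas phase comes to 14.8 kcal/mol at B3LYP-D3(BJ)/def2-SVP, 13.9 kcal/mol at B3LYP-D3(BJ)/6-31G(d), 18.3 kcal/mol at M06-2X/6-31G(d), 17.7 kcal/mol at PBE0-D3(BJ)/def2-TZVP and 20.2 kcal/mol at ωB97M-V/def2-TZVP.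

I take each change in turn. In electronic energy in the gas phase, the change from B3LYP-D3(BJ)/def2-SVP to B3LYP-D3(BJ)/6-31G(d)//B3LYP-D3(BJ)/def2-SVP moves the barrier, counted from the separated molecules, by 0.9 kcal/mol: the two values count as about the same. In electronic energy in the gas phase, the change from B3LYP-D3(BJ)/def2-SVP to M06-2X/6-31G(d)//B3LYP-D3(BJ)/def2-SVP raises the barrier, counted from the separated molecules, by 3.5 kcal/mol. In electronic energy in the gas phase, the change from B3LYP-D3(BJ)/def2-SVP to PBE0-D3(BJ)/def2-TZVP//B3LYP-D3(BJ)/def2-SVP raises the barrier, counted from the separated molecules, by 2.9 kcal/mol.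

Where does the step lead? The path closes with a reaction energy of -72.5 kcal/mol at ωB97M-V/def2-TZVP//B3LYP-D3(BJ)/def2-SVP in the gas phase, in electronic energy, between the minima at the two ends of the path. The same path shows a reaction energy of -70.9 kcal/mol at B3LYP-D3(BJ)/def2-SVP in the gas phase, in electronic energy, between the minima at the two ends of the path. The two sides give a reaction energy of -76.2 kcal/mol at ωB97M-V/def2-TZVP//B3LYP-D3(BJ)/def2-SVP in the gas phase, in electronic energy, between the separate, relaxed molecules of the two sides.

The blind forecast of -62.0 kcal/mol for the reaction energy in electronic energy between the separate, relaxed molecules of the two sides at ωB97M-V/def2-TZVP//B3LYP-D3(BJ)/def2-SVP in the gas phase turned out 14.2 kcal/mol too high.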